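I have one pair of starting molecules and two ways to join them. One molecule is `C[Si](C)(C)[CH:3]=[N+:9]=[N-:8]`, a diazo compound. C3 carries the trimethylsilyl group and one hydrogen, N9 is bonded to C3 and to N8, and the formal charges are plus on N9 and minus on N8. The other molecule is `FC(F)[C:4]#[CH:6]`, a terminal alkyne. C4 carries the difluoromethyl group, C6 carries a hydrogen, and the triple bond joins them. The ends of the three-atom chain are C3 and N8. Each end has to bond to one alkyne carbon, and a ring of five atoms closes. The fork is simple: which end goes to which carbon?

The substituted carbon at carbon path runs `C[Si](C)(C)[CH:3]=[N+:9]=[N-:8].FC(F)[C:4]#[CH:6]>>C[Si](C)(C)[C@@H:3]1[N:9]=[N:8][CH:6]=[C:4]1C(F)F`. C3-C4 forms and N8-C6 forms. The ring goes C3, N9, N8, C6, C4 and back to C3, and the difluoromethyl group stands on the ring carbon bonded to C3.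

The substituted carbon at nitrogen path runs `C[Si](C)(C)[CH:3]=[N+:9]=[N-:8].FC(F)[C:4]#[CH:6]>>C[Si](C)(C)[C@@H:3]1[N:9]=[N:8][C:4](C(F)F)=[CH:6]1`. Here C3-C6 forms and N8-C4 forms. The ring goes C3, N9, N8, C4, C6 and back to C3, and the difluoromethyl group stands on the ring carbon bonded to N8.

Both drawn products keep a double bond between N9 and N8 and one between the two former alkyne carbons. In both, C3-N9 drops to a single bond. So the bond changes have the same form, and only the pairing differs.

That leaves me with clear questions. How long are the new bonds at each transition state? How far has each one come? How high is each barrier? Do the two products differ in energy? I take the paths one at a time.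

I need one term fixed for the second question. By bond order is meant the Wiberg bond order in the IAO basis, at B3LYP-D3(BJ)/def2-SVP.

I start with the substituted carbon at carbon path. Its optimised saddle point has lengths of 2.24 Å for C3-C4 and 2.29 Å for N8-C6 at the transition state of the substituted carbon at carbon path. How far have these two bonds come? C3-C4 has covered 28% of the way to its product bond order, and N8-C6 has covered 22% of the way to its product bond order.

Now I turn to the substituted carbon at nitrogen path and ask the same things. Its saddle point has lengths of 2.20 Å for C3-C6 and 2.33 Å for N8-C4 at the transition state of the substituted carbon at nitrogen path. And the progress of these two bonds? C3-C6 has covered 30% of the way to its product bond order, and N8-C4 has covered 20% of the way to its product bond order.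

Where do the two saddle points stand along their paths? The transition state is early in both paths.

Next come the heights, and I fix the terms for them. The level is ωB97M-V/def2-TZVP//B3LYP-D3(BJ)/def2-SVP in the gas phase, the energies are given in electronic energy and a barrier is counted from the separated molecules, unless something else is named. I put the two barriers side by side. From the substituted carbon at nitrogen path to the substituted carbon at carbon path the barrier in electronic energy above the separated molecules at ωB97M-V/def2-TZVP//B3LYP-D3(BJ)/def2-SVP in the gas phase goes down by 1.3 kcal/mol, from 13.1 kcal/mol to 11.8 kcal/mol. What does the calculation make of that gap? The substituted carbon at carbon path is favoured over the substituted carbon at nitrogen path, of the paths computed.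

The products are my remaining question. They are isomers with the same atoms and the same ring size, and the difluoromethyl group stands on a different ring carbon in each. How do their energies compare? The reaction energy in electronic energy between the separate, relaxed molecules of the two sides at ωB97M-V/def2-TZVP//B3LYP-D3(BJ)/def2-SVP in the gas phase on the substituted carbon at nitrogen path, -62.3 kcal/mol, and that on the substituted carbon at carbon path, -61.7 kcal/mol, are about the same.

One check remains: the same two saddle points, with energies from the method that built the geometries. The barrier in electronic energy above the separated molecules at B3LYP-D3(BJ)/def2-SVP in the gas phase on the substituted carbon at nitrogen path, 8.8 kcal/mol, is higher than that on the substituted carbon at carbon path, 5.3 kcal/mol.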